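`C[S@:7]([CH2:1][C:2](c1cccnc1)=[CH2:5])=[O:6]`

A methyl group and a doubly bonded oxygen, O6, sit on sulfur S7 in the reaction `C[S@:7]([CH2:1][C:2](c1cccnc1)=[CH2:5])=[O:6]>>C[S:7][O:6][CH2:5][C:2](c1cccnc1)=[CH2:1]`. The third group on S7 is the methylene carbon C1, which is bonded to C2.

The step drawn here, read from left to right, is a [2,3]-sigmatropic rearrangement of an allylic sulfoxide or selenoxide (the Mislow-Evans type).

What does the reactant `[CH2:5]=[C:2]([CH2:1][S@@:7](C)=[O:6])c1cccnc1` carry at the other end of this chain? C2 bears three groups: C1, the terminal methylene carbon C5 through a double bond, and a pyridine ring. That ring is attached through a carbon meta to the ring nitrogen. S7 is a stereocentre as drawn, and the structure shows no formal charges.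

Which atoms react? There are five of them: S7, O6, C5, C2 and C1. The methyl group and the pyridine ring stand outside this set. At the saddle point the reacting atoms form a ring of five atoms.

Which bonds are made and broken? The C5-O6 bond forms, joining the oxygen to the terminal carbon of the alkene. The C1-S7 bond breaks in the same step, and this separates sulfur from the methylene carbon it held in the reactant.

What becomes of the multiple bonds? C2-C1 rises to a double bond. C5-C2 drops to a single bond. S7-O6 drops to a single bond.

What is new in the product `[CH2:1]=[C:2]([CH2:5][O:6][S:7]C)c1cccnc1`? It has a new carbon-oxygen bond at C5, and C1 is now the terminal methylene group of the alkene. S7 bears the methyl group and O6 as its two substituents, and C2 keeps the pyridine ring.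

Counted from the reactant at its lowest located minimum; in this class one molecule passes through the saddle point; all at B3LYP-D3(BJ)/def2-SVP in the gas phase, the geometries and harmonic frequencies too. The energy that vibrations keep at absolute zero, the zero-point energy, differs between starting point and saddle point: that difference is added. The barrier goes from 14.3 kcal/mol in electronic energy to 13.4 kcal/mol with zero-point energy: by -0.9 kcal/mol. 114 reactions counted for the class: a median correction of -0.7 kcal/mol, four in five between -1.0 kcal/mol and -0.5 kcal/mol. Taking 0.7 kcal/mol off the electronic barrier of each of these reactions gave the one with zero-point energy to within 0.3 kcal/mol in at least four cases in five: the margin to keep. Here: 14.3 kcal/mol less 0.7 kcal/mol leaves 13.6 kcal/mol, against 13.4 kcal/mol computed: 0.2 kcal/mol apart, inside the margin. This step's electronic barrier is better taken from ωB97M-V/def2-TZVP, which on the same geometries gives 26.4 kcal/mol.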